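What does it take for the selenium group to come off this ring? Let us begin with the drawing and take it atom by atom: `C[Se@:5](=[O:4])[C:9]1(C)CC[CH2:7]1>>C[Se:5][OH:4].C[C:9]1=[CH:7]CC1`. The reactant holds a four-membered carbon ring. One ring carbon, C9, carries a methyl group and the selenium atom Se5. Se5 carries a second methyl group and the oxygen O4. The ring neighbour of C9 is C7, and C7 carries the hydrogen H7.

The step drawn here, read from left to right, is a selenoxide syn elimination.

Reading across the arrow, H7-O4 forms, H7-C7 breaks, C9-Se5 breaks, Se5-O4 drops to a single bond and C7-C9 rises to a double bond.

What could one say from the structures alone? The forecaster expected an easy step, with a basic oxygen on selenium and a weak bond from selenium to carbon. It reasoned that heavy, polarizable selenium and a tertiary C9 would let C9-Se5 stretch strongly at the transition state. It expected H7-C7 to stretch as well. The forecaster concluded that C9-Se5 should stand further along than H7-C7.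

Now to the structures themselves, beginning with the two breaking bonds in the reactant. The reactant has an H7-C7 distance of 1.10 Å at the reactant end of the path and a C9-Se5 distance of 2.02 Å. Moving to the saddle point, the optimised structure has H7-O4 at 1.30 Å and H7-C7 at 1.31 Å and C9-Se5 at 2.55 Å at the transition state.

Take the hydrogen side first. The forecast of 1.35 Å for H7-C7 proved 0.04 Å too long, which counts as a hit. On the selenium side, the forecast of 2.50 Å for C9-Se5 proved 0.05 Å too short, which counts as a hit.

How far has each bond come? The bond orders are of Wiberg's kind, in the IAO basis and the charges are IAO charges, at B3LYP-D3(BJ)/def2-SVP. Here H7-C7 has made 49% of its change in bond order at the transition state, and C9-Se5 has made 52% of its change in bond order. The blind forecast that C9-Se5 would be further along than H7-C7 at the transition state stays open: the calculation does not settle it.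

Now look at the hydrogen in transit. H7-C7 and H7-O4 are about equally far along at the transition state, and along the path H7-C7 and H7-O4 change together. The saddle point has a single imaginary frequency of 994i cm-1, and in that motion C9-Se5 makes up 0% of the stretching of the three forming and breaking bonds in the imaginary mode. As for where the saddle point lies between the two ends, this is a central transition state. Over the whole path, along the path the bonds change in one stage.

That leaves the energy, and the question of how high the climb is. Here the level is ωB97M-V/def2-TZVP//B3LYP-D3(BJ)/def2-SVP in the gas phase, energies are told in electronic energy and a barrier is measured from the reactant at its lowest located minimum, save where something else is named. The calculation gives a barrier that comes to 29.2 kcal/mol in electronic energy above the reactant at its lowest located minimum at ωB97M-V/def2-TZVP//B3LYP-D3(BJ)/def2-SVP in the gas phase. The blind forecast of 20.0 kcal/mol for the barrier in electronic energy above the reactant at its lowest located minimum at ωB97M-V/def2-TZVP//B3LYP-D3(BJ)/def2-SVP in the gas phase proved 9.2 kcal/mol too low.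

And where does the step end? Once the two product molecules stand apart, we arrive at a reaction energy that comes to 6.3 kcal/mol in electronic energy between the separate, relaxed molecules of the two sides at ωB97M-V/def2-TZVP//B3LYP-D3(BJ)/def2-SVP in the gas phase.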